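Let us start with what is drawn on the board. The reactant `C[C:3]1=[N:7][C:2](=O)[CH:4]=[N:8]1` is a five-membered ring. C3 carries a methyl group and sits between the two ring nitrogens, N7 and N8. C2 is the carbonyl carbon, joined to N7 on one side and to C4 on the other. C4 bears one hydrogen and is double-bonded to N8. In the product `[CH-:4]=[N+:8]=[C:3](C)[N:7]=[C:2]=O` the ring is open. C2-C4 breaks, and that is the only bond of the ring that is cut. What remains is a chain held through C3: on one side N7 and C2 with the oxygen as an isocyanate group, on the other N8 with a formal positive charge and C4 with a formal negative charge.

What would one say with only these drawings in hand? The forecaster reasoned that the isocyanate side would come cheaply, with N7 and the oxygen expected to feed C2 as the bond stretches. The forecaster thought the other side would be the costly one, with a lone pair on C4, a positive N8, and only the methyl group to help. The product should therefore lie well above the ring, and the barrier was expected to be high. The forecaster argued that the sigma bond would have to be almost gone before the new pi systems could settle, so the saddle point should look like the open chain. The forecaster also pictured the electrons following the stretch smoothly, so that a single saddle point would do.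

Now we walk along the path, and we need our conventions: energies are given in electronic energy at B3LYP-D3(BJ)/def2-SVP in the gas phase, unless something else is named, and a barrier is counted from the minimum at the reactant end of the path. And for what we say of the bonds, by bond order is meant the Wiberg bond order in the IAO basis, by charge the IAO charge.

We keep our eyes on the distance between the carbonyl carbon and the hydrogen-bearing carbon. In the calculation, at 24% of the stretch of the path in which the bonds change the electronic energy at B3LYP-D3(BJ)/def2-SVP in the gas phase is 15.4 kcal/mol above the minimum at the reactant end of the path, with C2-C4 at 1.85 Å (bond order 0.73).

Next we look for the top of the profile, again watching the same pair of atoms. There, at 77% of that stretch the energy is 43.9 kcal/mol, with C2-C4 at 2.44 Å (bond order 0.24).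

Where on the path is the saddle point, then? The transition state comes at 77% of the stretch of the path in which the bonds change. On its position, the blind forecast that the transition state would be late holds: judged by how far the bond changes have come, the transition state is late.

The climb for this ring opening comes out as a barrier of 43.9 kcal/mol in electronic energy above the minimum at the reactant end of the path at B3LYP-D3(BJ)/def2-SVP in the gas phase. On the same geometries the second functional yields a barrier of 51.5 kcal/mol in electronic energy above the minimum at the reactant end of the path at ωB97M-V/def2-TZVP//B3LYP-D3(BJ)/def2-SVP in the gas phase. For the height itself, the blind forecast of 46.0 kcal/mol for the barrier in electronic energy above the minimum at the reactant end of the path at B3LYP-D3(BJ)/def2-SVP in the gas phase lies 2.1 kcal/mol over the calculated value.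

That leaves the shape of the profile. The blind forecast that the path would run in one stage holds: the path runs in one stage.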